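Start with what sits on the reacting atoms. On the left stands `C[CH2:5][OH:1]`, where C5 carries a methyl group, O1 and H5, and O1 carries H1. Beside it stands `[O:7]=[CH:8]Cc1cccnc1`, where the carbonyl carbon C8 is double-bonded to O7 and joined to a methylene group, and that methylene group sits on the pyridine ring. The pyridine nitrogen is not one of the named atoms. The whole step as drawn is `C[CH2:5][OH:1].c1cncc(C[CH:8]=[O:7])c1>>C[CH:5]=[O:1].c1cncc(C[CH2:8][OH:7])c1`.

As drawn, from left to right, this step is an uncatalysed transfer of two hydrogens from an alcohol to a carbonyl group.

H5 leaves C5 for C8, and H1 leaves O1 for O7. So H5-C5 and O1-H1 break, H5-C8 and H1-O7 form, C5-O1 rises to a double bond and C8-O7 drops to a single bond. On the right the methyl group is still on C5, the methylene group is still on C8, and the ring is untouched.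

The forecaster reasoned that each side of the drawing held a simple alcohol and aldehyde pair, so the transition state should sit roughly midway between the two ends. The forecaster judged the migration of H5 between two carbons to be the expensive part of the step. It reasoned that a strong carbon-hydrogen bond would have to stretch with little charge stabilization to help. The hop of H1 between two oxygens should be far easier. The forecaster concluded that H1 would run ahead of H5, and that the path would go in two stages within one transition state, first the proton and then the hydride.

Now the calculation. Here the level is B3LYP-D3(BJ)/def2-SVP in the gas phase, energies are told in electronic energy and a barrier is measured from the complex of the two partners, save where something else is named. Bond orders are Wiberg bond orders in the IAO basis.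

For H5 between C5 and C8, and H1 between O1 and O7, the point at 6% of the stretch of the path in which the bonds change has an electronic energy at B3LYP-D3(BJ)/def2-SVP in the gas phase of 10.8 kcal/mol above the complex of the two partners, with 1.86 Å for H5-C8 (bond order 0.06), 1.66 Å for H1-O7 (0.10), 1.11 Å for H5-C5 (0.87), 0.98 Å for O1-H1 (0.77).

Where does the transition state lie? The transition state lies at 52% of the stretch of the path in which the bonds change. The blind forecast that the transition state would be central holds: early or late is judged here by the bond orders: on average the four forming and breaking bonds have come 49% of their way at the transition state (early under 40%, late over 60%), which makes it central; the place on the way, in per cent of the stretch, is a second measure.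

Do the bonds change together or one after the other? Along the path H5-C5 and O1-H1 change together. As for the sequence, the blind forecast that H1-O7 would change before H5-C5 along the path stays open: the calculation does not settle it. The forecast that the path would run in two stages does not hold: the path runs in one stage.

How high is the barrier? The calculation arrives at a barrier of 33.4 kcal/mol at ωB97M-V/def2-TZVP//B3LYP-D3(BJ)/def2-SVP in the gas phase, in electronic energy, above the complex of the two partners. The path's own energies give a barrier of 27.9 kcal/mol at B3LYP-D3(BJ)/def2-SVP in the gas phase, in electronic energy, above the complex of the two partners. The blind forecast of 44.0 kcal/mol for the barrier in electronic energy above the complex of the two partners at B3LYP-D3(BJ)/def2-SVP in the gas phase lies 16.1 kcal/mol over the calculated value.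

For H5 and H1 on the other side of the transition state, the point at 95% of the stretch of the path in which the bonds change has an electronic energy at B3LYP-D3(BJ)/def2-SVP in the gas phase of 9.0 kcal/mol above the complex of the two partners, with 1.11 Å for H5-C8 (bond order 0.88), 0.98 Å for H1-O7 (0.75), 1.86 Å for H5-C5 (0.06), 1.58 Å for O1-H1 (0.12). The path goes on beyond the point at 95% of that stretch: the energy there is still 13.1 kcal/mol above the minimum at the product end of the path. The calculation gives a reaction energy of -4.1 kcal/mol at B3LYP-D3(BJ)/def2-SVP in the gas phase, in electronic energy, between the minima at the two ends of the path.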